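Note to self, start at the reacting atoms in `C[C:3](C)=[S+:4][O-:8].CC(=O)N(C)C[C:7]#[CH:6]>>CC(=O)N(C)C[C:7]1=[CH:6][O:8][S:4][C:3]1(C)C`: C3 carries two methyl groups, C6 is the alkyne end with its one hydrogen, and C7 carries a methylene group. As drawn, from left to right, this step is a 1,3-dipolar cycloaddition of a sulfine (a thiocarbonyl oxide) to an alkyne. The sulfine `C[C:3](C)=[S+:4][O-:8]` has C3 double-bonded to S4, and O8 is bonded to S4, with a formal plus on S4 and a formal minus on O8. The alkyne `[CH:6]#[C:7]CN(C)C(C)=O` has its triple bond between C7 and C6. Its methylene group links C7 to a nitrogen that also bears a methyl group and an acetyl group, which makes that end an amide. The product `CC(=O)N(C)C[C:7]1=[CH:6][O:8][S:4][C:3]1(C)C` has a ring of five atoms: C3, S4, O8, C6, C7. S4 and O8 carry no formal charge there. Two bonds are new: C3-C7 forms between the sulfine carbon and the inner alkyne carbon, and O8-C6 forms between the sulfine oxygen and the alkyne end. C3-S4, double in the sulfine, drops to a single bond. C7-C6, triple in the alkyne, drops to a double bond. In the product, C6 carries O8 and its hydrogen, and C7 carries C3 and the methylene group. A reaction energy is the difference between the separate, relaxed molecules of the two sides; both levels are run on one set of geometries, from B3LYP-D3(BJ)/def2-SVP; the energies are electronic, in the gas phase. The reaction energy of this step is -62.7 kcal/mol at B3LYP-D3(BJ)/def2-SVP, -50.5 kcal/mol at ωB97M-V/def2-TZVP, a shift of +12.2 kcal/mol. Among the 679 steps counted for this class, shifts run from +9.0 kcal/mol to +13.7 kcal/mol in eight cases of ten, with a median of +11.6 kcal/mol; this step is among those counted and lies inside that span. On a further step of the class, the class's rule gives that step's reaction energy at ωB97M-V/def2-TZVP as the one at B3LYP-D3(BJ)/def2-SVP plus 11.6 kcal/mol, usually to within 2.6 kcal/mol, that span's farthest reach from its median; the margin is on the shift between the two levels alone, not on how accurate either level is. This step by the rule: -62.7 kcal/mol plus 11.6 kcal/mol comes to -51.1 kcal/mol; the value computed at ωB97M-V/def2-TZVP is -50.5 kcal/mol; the two values lie 0.6 kcal/mol apart, inside the margin.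

How often such an estimate holds was counted on some computed cases of the class; for further cases it may hold less often.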